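`C[N:3]1[C:5](=[O:9])[C:1](=[O:8])[C:7](C=O)=[C:4]1C(F)(F)F`

N3-C5 and C5-C1 are the bonds that have to break, and both belong to one carbon, C5, in the step as drawn: `C[N:3]1[C:5](=[O:9])[C:1](=[O:8])[C:7](C=O)=[C:4]1C(F)(F)F>>C/[N:3]=[C:4](\C(F)(F)F)[C:7](C=O)=[C:1]=[O:8].[C-:5]#[O+:9]`. The step drawn here, read from left to right, is a loss of carbon monoxide from a pyrrole-2,3-dione to an imidoylketene.

The left side holds one molecule, `C[N:3]1[C:5](=[O:9])[C:1](=[O:8])[C:7](C=O)=[C:4]1C(F)(F)F`, a five-membered ring built from N3, C5, C1, C7 and C4. C5 carries O9 and C1 carries O8, each as a carbonyl group, and these two carbonyl carbons stand side by side in the ring. N3 bears a methyl group, C7 a formyl group and C4 a trifluoromethyl group, and a double bond joins C7 to C4. The right side holds two molecules. One of them, `[C-:5]#[O+:9]`, is carbon monoxide, and it consists of C5 and O9; C5-O9 rises to a triple bond. The other, `C/[N:3]=[C:4](/[C:7](=[C:1]=[O:8])C=O)C(F)(F)F`, is an open chain with no ring left in it. N3-C4 rises to a double bond, which gives the imine part of the chain. C7-C4 drops to a single bond. C1-C7 rises to a double bond, and C7, C1 and O8 make up the ketene unit. Every bond on the right joins atoms that were already bonded on the left; no pair of separate atoms comes together in this step.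

Everything here is at B3LYP-D3(BJ)/def2-SVP in the gas phase, the geometries and harmonic frequencies too; the class is one in which one molecule becomes two; both reaction energies are taken between the separate, relaxed molecules of the two sides, the reactant side's energy being taken off the product side's; 298.15 K, every species an ideal gas at 1 atm. This step's reaction energy: 32.9 kcal/mol in electronic energy, 16.1 kcal/mol in free energy; the correction is -16.8 kcal/mol. One molecule ends as two, so vibration has turned into free motion: the entropy term alone comes to -13.7 kcal/mol; the remaining -3.1 kcal/mol of the correction comes from zero-point energy and thermal enthalpy. Taking every class together, over 8,144 computed steps in which one molecule becomes two, none larger than 24 non-hydrogen atoms, the correction has a median of -15.1 kcal/mol, and four in five lie between -17.1 kcal/mol and -13.3 kcal/mol; where no class is known, take 15.1 kcal/mol off the electronic reaction energy and keep a margin of 2.0 kcal/mol. The margin is too narrow for some kinds of splitting, though, which take off about 18 kcal/mol. Among 226 counted steps of this class the median correction is -16.5 kcal/mol; -17.0 kcal/mol to -15.8 kcal/mol holds four in five; this step lies inside that range. To estimate the reaction energy in free energy of a further step of this class, take 16.5 kcal/mol off its electronic reaction energy and allow 0.7 kcal/mol, that range's farthest reach from its median; neither margin says how accurate a reaction energy is at this level: each measures the spread of the correction. For this step the coarser estimate is 17.8 kcal/mol, the computed value 16.1 kcal/mol: 1.7 kcal/mol away, inside the coarser rule's margin of 2.0 kcal/mol. With the class's median instead, 32.9 kcal/mol less 16.5 kcal/mol makes 16.4 kcal/mol, 0.3 kcal/mol away from the computed 16.1 kcal/mol, inside the class's margin of 0.7 kcal/mol; of the two the class's rule lands nearer. On the same geometries the more reliable ωB97M-V/def2-TZVP gives this step an electronic reaction energy of +22.3 kcal/mol.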